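Start with the bonds, and read them off the reaction as drawn: `O=C[C:9]([CH:4]=[CH2:8])=[CH2:7].COC(=O)C[CH:5]=[O:2]>>COC(=O)C[C@@H:5]1[CH2:8][CH:4]=[C:9](C=O)[CH2:7][O:2]1`. C8-C5 forms, joining a methylene end of the diene to the aldehyde carbon of the other molecule. C7-O2 forms, joining the other methylene end to the aldehyde oxygen. Does anything break outright? No: every atom keeps its old neighbours, and what changes is bond order. C5-O2 drops to a single bond. C8-C4 drops to a single bond, C9-C7 drops to a single bond, and C4-C9 rises to a double bond. What do you get? Follow the atoms round: C5, C8, C4, C9, C7 and O2 close a six-membered ring, with the ester side chain on C5 and the aldehyde group on C9.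

As drawn, from left to right, this step is a hetero-Diels-Alder reaction of a diene with a heterodienophile.

At the saddle point the reacting atoms form a ring of six atoms, and its shape is endo. That saddle point and the minima on both sides were optimised at B3LYP-D3(BJ)/def2-SVP, and every other level here is a single point on those structures. Now you can ask what is open. How high is the barrier? How much energy does the step give back? How far do those numbers differ from level to level?

The setting, unless another is named: electronic energy, B3LYP-D3(BJ)/def2-SVP, the gas phase, with a barrier measured from the separated molecules. For the climb to the saddle point, the calculation gives a barrier that comes to 13.8 kcal/mol above the separated molecules, in electronic energy at B3LYP-D3(BJ)/def2-SVP in the gas phase. The step as a whole comes out with a reaction energy of -33.2 kcal/mol between the separate, relaxed molecules of the two sides, in electronic energy at B3LYP-D3(BJ)/def2-SVP in the gas phase.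

Now change the level. What does M06-2X/def2-TZVP give on those structures? Here you find a barrier that comes to 19.0 kcal/mol above the separated molecules, in electronic energy at M06-2X/def2-TZVP//B3LYP-D3(BJ)/def2-SVP in the gas phase. From B3LYP-D3(BJ)/def2-SVP to M06-2X/def2-TZVP//B3LYP-D3(BJ)/def2-SVP the barrier, counted from the separated molecules, rises by 5.2 kcal/mol; both barriers are in electronic energy in the gas phase. For the step as a whole you have a reaction energy of -34.3 kcal/mol between the separate, relaxed molecules of the two sides, in electronic energy at M06-2X/def2-TZVP//B3LYP-D3(BJ)/def2-SVP in the gas phase.

One more level remains, ωB97X-D/6-311+G(d,p), and what does it give? It brings a barrier that comes to 19.6 kcal/mol above the separated molecules, in electronic energy at ωB97X-D/6-311+G(d,p)//B3LYP-D3(BJ)/def2-SVP in the gas phase. From B3LYP-D3(BJ)/def2-SVP to ωB97X-D/6-311+G(d,p)//B3LYP-D3(BJ)/def2-SVP the barrier, counted from the separated molecules, rises by 5.8 kcal/mol; both barriers are in electronic energy in the gas phase. The step as a whole stands at a reaction energy of -33.4 kcal/mol between the separate, relaxed molecules of the two sides, in electronic energy at ωB97X-D/6-311+G(d,p)//B3LYP-D3(BJ)/def2-SVP in the gas phase.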